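Start with the ring of atoms in which the bonds change, and start from the reaction as drawn: `[H]/N=[CH:4]\[CH2:5][C:8](C)(N)[N:6]=C>>C[C:8](N)=[CH2:5].[H]/N=[CH:4]\[N:6]=C`. In this step a carbon-nitrogen bond forms, a carbon-carbon bond breaks, a carbon-nitrogen bond breaks and a carbon-carbon single bond becomes a double bond; the steps of its class, steps that start from one molecule, taken from two public data sets and computed anew, all share this pattern of bonds between the same elements. The sorting looks at the changing bonds and at which of them share an atom, at nothing beyond in the molecule; the members hold up to 10 non-hydrogen atoms. Which atoms make that ring? At the saddle point the reacting atoms form a ring of four: C4, C5, C8 and N6. What do you have at the start? One open-chain molecule, `[H]/N=[CH:4]\[CH2:5][C:8](C)(N)[N:6]=C`. Take it from the left. C4 carries one hydrogen, a double bond to a nitrogen that bears a hydrogen, and a single bond to C5. C5 is a methylene carbon, singly bonded to C8. C8 carries no hydrogen: its four neighbours are C5, N6, a methyl group and an amino group. N6 has a double bond to a terminal methylene carbon. Are C4 and N6 bonded in the reactant? No: C5 and C8 stand between them along the chain. What has to change? C4-N6 forms, C5-C4 breaks, C8-N6 breaks, and C8-C5 rises to a double bond. How many molecules do you have at the end? Two. In one, C8 bears the methyl and amino groups and a double bond to C5, a methylene end. In the other, C4 bears N6 where it bore C5, and N6 bears C4 where it bore C8. The two barriers are taken from the minimum at the reactant end of the path; one level serves throughout, B3LYP-D3(BJ)/def2-SVP, for geometries and harmonic frequencies too; free energies are for an ideal gas at 1 atm, 298.15 K; in this class one molecule passes through the saddle point. The Gibbs free energy of activation is the electronic barrier plus the changes in zero-point energy and thermal enthalpy, plus the entropy term, which is minus the temperature times the change in entropy. For this step the calculation gives 56.3 kcal/mol in electronic energy and 54.8 kcal/mol in free energy: its correction is -1.5 kcal/mol. 387 steps of the class are counted: their median correction is -1.9 kcal/mol, and four of five run from -3.4 kcal/mol to -0.8 kcal/mol; this step's correction lies inside that range. An estimate for a further step of the class: its electronic barrier with 1.9 kcal/mol taken off, give or take 1.5 kcal/mol; at least four counted steps in five bear that out. On this step the rule predicts 54.4 kcal/mol, the calculation finds 54.8 kcal/mol, 0.4 kcal/mol away, inside the margin.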